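`Br[C:3]([CH:1]=[CH2:5])=[CH2:8].NC(=O)[CH:2]=[CH2:9]`

Both reactions use the same diene, `Br[C:3]([CH:1]=[CH2:5])=[CH2:8]`, with bromine on C3, and in both the diene meets an alkene whose two carbons are labelled C2 and C9. Two bonds form, C5-C9 and C8-C2. C1-C3 rises to a double bond, while C5-C1, C3-C8 and C9-C2 each drop to a single bond. The ring of the product holds six atoms: C2, C8, C3, C1, C5 and C9.

Only the group on C2 differs: the carbamoyl member carries it in `NC(=O)[CH:2]=[CH2:9]`, the methoxycarbonyl member in `COC(=O)[CH:2]=[CH2:9]`. C2 gains a bond in the step, and its neighbour C9 gains one as well. The change sits directly on a reacting atom, one bond away from the other end of the alkene. What does this exchange do to the barrier? And what happens at the transition state to each of the new bonds?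

What follows is electronic energy at ωB97M-V/def2-TZVP on geometries from B3LYP-D3(BJ)/def2-SVP in the gas phase wherever nothing else is named, with each barrier counted from the separated molecules. Across the pair, from the carbamoyl member to the methoxycarbonyl member the barrier in electronic energy above the separated molecules at ωB97M-V/def2-TZVP//B3LYP-D3(BJ)/def2-SVP in the gas phase goes down by 1.1 kcal/mol, from 17.8 kcal/mol to 16.7 kcal/mol.

Now the transition states. The carbamoyl member has an endo, s-cis transition state in which the reacting atoms form a ring of six atoms. The methoxycarbonyl member has an endo, s-cis transition state with a ring of six reacting atoms as well. The group stands on C2. The bond to ask about next is C8-C2, and then its partner C5-C9. How long are these two bonds in the carbamoyl member? In the calculation, C8-C2 at the transition state of the carbamoyl member, 2.39 Å, is longer than C5-C9, 2.15 Å. And in the methoxycarbonyl member? There, C5-C9 at the transition state of the methoxycarbonyl member, 2.15 Å, is shorter than C8-C2, 2.40 Å.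

Distances are one measure of progress, and bond orders are another. Here, by bond order is meant the Wiberg bond order in the IAO basis, at B3LYP-D3(BJ)/def2-SVP. Setting the two members side by side, the two members are about the same in the C5-C9 distance, the C8-C2 distance, the share of its change in bond order that C5-C9 has made and the share of its change in bond order that C8-C2 has made, all at the transition state. As for the place of the saddle point on the path, the transition state is early in both members.

The step ends in the ring products `NC(=O)[C@@H]1CCC=C(Br)C1` and `COC(=O)[C@H]1CCC=C(Br)C1`. For these two ends of the path, the reaction energy in electronic energy between the separate, relaxed molecules of the two sides at ωB97M-V/def2-TZVP//B3LYP-D3(BJ)/def2-SVP in the gas phase for the carbamoyl member, -48.4 kcal/mol, and that for the methoxycarbonyl member, -48.2 kcal/mol, are about the same. One further comparison concerns the barrier itself: the barrier in electronic energy above the separated molecules at B3LYP-D3(BJ)/def2-SVP in the gas phase for the carbamoyl member, 11.0 kcal/mol, is higher than that for the methoxycarbonyl member, 9.6 kcal/mol.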